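A synthetic chemist handed this step cold would have what the forecaster had: the drawn structures, the bonds that change, the level and the medium, and no number of any kind from the calculation. The step is `Fc1cccc([C:5]2=[CH:8][CH:2]=[CH:4][CH2:3][S:9]2)c1>>Fc1cccc([C:5](/[CH:8]=[CH:2]\[CH:4]=[CH2:3])=[S:9])c1`. On the left stands a six-membered ring made of S9, C5, C8, C2, C4 and C3. C5 carries a fluorophenyl group, with the fluorine meta to the point of attachment, and C3 is the one saturated ring carbon, a methylene bonded to sulfur. The ring double bonds are C8-C5 and C4-C2. On the right the ring is open. S9-C3 breaks, S9-C5 rises to a double bond, C8-C5 and C4-C2 drop to single bonds, and C2-C8 and C3-C4 rise to double bonds, which leaves a methylene end at C3. The aryl group stays on C5 throughout.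

The step drawn here, read from left to right, is a six-electron ring opening of a 2H-thiopyran, in which the bond from sulfur to the saturated ring carbon breaks, to an open-chain thiocarbonyl compound with a cis middle double bond.

The forecaster reasoned that the carbon-sulfur double bond of the product would be a weak one, and that the opening would therefore cost energy. It reasoned that the ring form would keep the aryl group conjugated with its ring double bond, and that the meta fluorine would change little. From that cost the forecaster expected a transition state late on the path, with the breaking bond already stretched and the new double bond to sulfur largely formed. The forecaster pictured the breaking bond as longer than in the oxygen analogue, since sulfur would be the larger atom and the transition state late. A concerted path should keep the barrier in check, and the cost of the opening should push it up.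

Now the calculation, beginning with the bond that breaks. The optimised structures show S9-C3 measuring 1.83 Å at the reactant end of the path and S9-C3 measuring 2.62 Å at the transition state. The forecast of 2.30 Å for S9-C3 was 0.32 Å too short.

What do the two ends of that bond look like, and how far has the bonding moved? For this question, by bond order is meant the Wiberg bond order in the IAO basis, by charge the IAO charge, at B3LYP-D3(BJ)/def2-SVP. The sulfur end shows a charge of 0.17 e on S9 at the reactant end of the path and a charge of -0.06 e on S9 at the transition state. The carbon end shows a charge of -0.32 e on C3 at the reactant end of the path and a charge of -0.21 e on C3 at the transition state. The bond under attack itself stands as S9-C3 with a bond order of 0.30. The transition state also shows S9-C5 with a bond order of 1.50, C3-C4 with a bond order of 1.58 and C2-C8 with a bond order of 1.50. Beside them stand C4-C2 with a bond order of 1.31 and C8-C5 with a bond order of 1.30. Along the path the bonds change in one stage. S9-C3 has covered 75% of the way to its product bond order at the transition state. The blind forecast that the transition state would be late holds: the transition state is late.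

That leaves the energies. The setting, unless another is named: electronic energy, ωB97M-V/def2-TZVP//B3LYP-D3(BJ)/def2-SVP, the gas phase, with a barrier measured from the reactant at its lowest located minimum. The opening carries a 21.1 kcal/mol reaction energy between the reactant and the product, each at its lowest located minimum, in electronic energy at ωB97M-V/def2-TZVP//B3LYP-D3(BJ)/def2-SVP in the gas phase.

What does a surrounding medium do to the climb? At B3LYP-D3(BJ)/def2-SVP, in electronic energy, a conductor-like polarizable continuum model of acetonitrile in place of the gas phase moves the barrier, counted from the reactant at its lowest located minimum, by 0.4 kcal/mol: the two values count as about the same. At B3LYP-D3(BJ)/def2-SVP, in electronic energy, a conductor-like polarizable continuum model of toluene in place of the gas phase moves the barrier, counted from the reactant at its lowest located minimum, by 0.2 kcal/mol: the two values count as about the same.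

How high is the climb itself across the methods tried? One set of structures, the saddle point and the minima on both sides as optimised at B3LYP-D3(BJ)/def2-SVP, gives a barrier in electronic energy above the reactant at its lowest located minimum in the gas phase of 26.7 kcal/mol at B3LYP-D3(BJ)/def2-SVP, 26.1 kcal/mol at B3LYP-D3(BJ)/6-31G(d), 32.3 kcal/mol at M06-2X/6-31G(d), 31.6 kcal/mol at ωB97X-D/6-311+G(d,p) and 33.8 kcal/mol at ωB97M-V/def2-TZVP. The blind forecast of 27.0 kcal/mol for the barrier in electronic energy above the reactant at its lowest located minimum at ωB97M-V/def2-TZVP//B3LYP-D3(BJ)/def2-SVP in the gas phase was 6.8 kcal/mol too low.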